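In `C[C:5](C)=[S+:2][O-:4].FC(F)[C:9]#[CH:7]>>C[C:5]1(C)[S:2][O:4][CH:7]=[C:9]1C(F)F` two bonds have to be made, C5-C9 and O4-C7, and no bond has to be broken outright. C5-S2 drops to a single bond, and C9-C7 drops to a double bond. S2-O4 is drawn single on both sides of the arrow.

What do the two partners bring? One partner is a chain of three heavy atoms, C5, S2 and O4. C5 carries two methyl groups and a double bond to S2, while S2 bears a formal plus charge and O4 a formal minus charge. The other partner is a terminal alkyne with the triple bond C9-C7: C7 carries the hydrogen, and C9 carries the difluoromethyl group.

Which ends meet? The chain ends in C5 and O4, and the triple bond ends in C9 and C7. The drawing allows two pairings. The reaction as written takes C5 to C9, the carbon with the difluoromethyl group, and O4 to C7, the carbon with the hydrogen.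

What comes out? Nothing leaves: every atom of both partners stands in one product molecule. Closing both new bonds gives a ring of five atoms, running C5, S2, O4, C7, C9 and back to C5. In the product C5 holds four single bonds, to its two methyl groups, to S2 and to C9. S2 has two single bonds, to C5 and O4, and the formal charges of the chain are gone. The one double bond of the ring runs from C7 to C9, with the hydrogen on C7 and the difluoromethyl group on C9. None of the bonds within the methyl groups or the difluoromethyl group changes.

How high is the barrier of this step?

No structure was relaxed in a solvent: each number there rests on single points at the gas-phase geometries and is set against the gas phase; energies are electronic, at B3LYP-D3(BJ)/def2-SVP, the barrier counted from the complex of the two partners; 0.5 kcal/mol or less counts as about the same.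

The calculation finds a barrier of 19.6 kcal/mol in the gas phase for this step. At the saddle point the reacting atoms form a ring of five atoms.

The conductor-like model raises the barrier by 0.9 kcal/mol in acetonitrile and raises it by 0.5 kcal/mol in toluene: the second counts as about the same as in the gas phase.

SMD raises the barrier by 0.4 kcal/mol in acetonitrile and raises it by 0.2 kcal/mol in toluene: both count as about the same as in the gas phase.

Which of the two continuum models is used, the conductor-like one or SMD, moves the barrier by no more than 0.5 kcal/mol for either solvent.

Charges are IAO charges.

The labelled atoms are the carbon C5, the sulfur S2, the oxygen O4 and the alkyne carbons C9 and C7: C5-C9 and O4-C7 form at them, C5-S2 drops to a single bond, C9-C7 drops to a double bond, and S2-O4 is drawn single throughout.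

The labelled atoms bear 0.40 e less charge, whatever its sign, at the transition state than at the reactant end of the path.

Take 100 steps computed alike whose labelled atoms bear over 0.10 e less charge, signs aside, at the transition state: acetonitrile in the conductor-like model lowers the barrier in 31 of them, leaves it about the same in 37 and raises it in 32; this step is among the 32 with the higher barrier; in SMD acetonitrile leaves this step's barrier about the same. Oxidised sulfur needs a larger basis than def2-SVP. This step's gas-phase barrier is better taken from ωB97M-V/def2-TZVP, which on the same geometries gives 27.0 kcal/mol.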